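`C[C@:4]1([CH:5]=O)[CH:6]=[CH:2][CH:8]=[C:9]1C=O`

On the ring carbon C4 sit a methyl group and a formyl group whose carbon is C5; its ring neighbour C9 carries a second formyl group, which bears no label, and no hydrogen. The reaction as drawn is `C[C@:4]1([CH:5]=O)[CH:6]=[CH:2][CH:8]=[C:9]1C=O>>C[C:4]1=[CH:6][CH:2]=[CH:8][C@@:9]1(C=O)[CH:5]=O`. As drawn, from left to right, this step is a [1,5]-sigmatropic shift of an acyl group around a cyclopentadiene ring.

The reactant has a ring of five carbons: C4, C6, C2, C8 and C9. C4 is its one saturated ring carbon. Its four bonds go to the methyl carbon, to C5, to C6 and to C9, four different partners, and it is drawn as a stereocentre. The ring double bonds are C2-C6 and C9-C8, joined through the single bond C8-C2. C6, C2 and C8 each carry one hydrogen, and C5 carries one hydrogen and its oxygen.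

In the step, C5-C4 breaks and C5-C9 forms: the formyl carbon C5 leaves C4 for the neighbouring ring carbon C9. In the same step, C4-C6 rises to a double bond, C8-C2 rises to a double bond, C9-C8 drops to a single bond and C2-C6 drops to a single bond. The carbon-oxygen double bond of each formyl group is drawn the same on both sides, and the ring keeps its five carbons.

What is new in the product, `C[C:4]1=[CH:6][CH:2]=[CH:8][C:9]1(C=O)[CH:5]=O`, is that C9 is now the saturated ring carbon and bears both formyl groups, while C4 is a double-bond carbon bearing the methyl group. Apart from the label on C5, the two groups on C9 are the same, and the plain drawing of the product has no stereocentre.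

On geometries from B3LYP-D3(BJ)/def2-SVP throughout: electronic energies in the gas phase, with barriers from the reactant at its lowest located minimum. 16.4 kcal/mol at B3LYP-D3(BJ)/def2-SVP, 16.6 kcal/mol at ωB97M-V/def2-TZVP: this step's barrier moves by +0.2 kcal/mol between the two. In its class, 136 steps computed alike, the same change comes to +2.2 kcal/mol in the median and to between 0.0 kcal/mol and +3.3 kcal/mol in eight of ten: this step lies inside that span. In eight of ten or more of these steps the class's median, added to the barrier at B3LYP-D3(BJ)/def2-SVP, gave the barrier at ωB97M-V/def2-TZVP to within 2.2 kcal/mol: on a next step of the class computed alike allow for that much. For this step the sum is 18.6 kcal/mol and the barrier at ωB97M-V/def2-TZVP 16.6 kcal/mol: 2.0 kcal/mol apart, within the allowance; taken as it is, the barrier at B3LYP-D3(BJ)/def2-SVP misses that at ωB97M-V/def2-TZVP by 0.2 kcal/mol; this step is itself among the 136 steps counted.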